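Notes on this one, drawing first, `CCO[C:2]1=[CH:3][C@@H:4]2O[C@H:7]1[CH:9]=[CH:6]2>>CCO[C:2]#[CH:3].o1[cH:4][cH:6][cH:9][cH:7]1`: the ethoxy group sits on C2, C2 is doubly bonded to C3, and C3 carries one hydrogen. Next to these two alkene carbons stand the bridgeheads. C3 is bonded to C4, C2 is bonded to C7, and C4 and C7 each carry a hydrogen and are tied to each other through the ring oxygen. Going the other way round, C4 is bonded to C6, C7 is bonded to C9, and C6 and C9 share the second double bond of the bicycle. The skeleton is therefore a six-membered carbocycle, C2, C3, C4, C6, C9, C7, with the oxygen as a one-atom bridge across C4 and C7. Two five-membered rings share that bridge: one holds the oxygen, C4, C6, C9 and C7, and the other holds the oxygen, C4, C3, C2 and C7.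

What can leave? Two bonds break: C4-C3 and C7-C2. Cutting both takes out the two-carbon unit C2 and C3 with the ethoxy group on it, and this unit is ethoxyacetylene, `C#COCC`. What stays is the five-membered ring of the oxygen, C4, C6, C9 and C7, and this ring is furan, `[cH:9]1[cH:6][cH:4]o[cH:7]1`. Read from right to left, the arrow is a Diels-Alder addition of the alkyne across C4 and C7 of furan, so the step as drawn is its reversal.

How high is the pass for this cleavage? Each number in a solvent rests on single points at the gas-phase geometries, in electronic energy at B3LYP-D3(BJ)/def2-SVP, and is set against the gas phase; the barrier is counted from the minimum at the reactant end of the path; up to 0.5 kcal/mol counts as about the same. The calculation gives this cleavage a barrier of 41.7 kcal/mol in the gas phase. In acetonitrile the conductor-like model raises the barrier by 0.7 kcal/mol and SMD raises it by 1.3 kcal/mol. The ethoxy group stays on C2 throughout, and its oxygen ends up on an alkyne carbon in `[CH:3]#[C:2]OCC`. In toluene the conductor-like model raises the barrier by 0.4 kcal/mol and SMD raises it by 1.3 kcal/mol: the first counts as about the same as in the gas phase. The bridging oxygen keeps its links to C4 and to C7 and becomes the ring oxygen of `[cH:9]1[cH:6][cH:4]o[cH:7]1`. Acetonitrile and toluene leave the barrier about where the other does, 0.3 kcal/mol apart, both in the conductor-like model. Each of C3, C4, C6, C7 and C9 carries one hydrogen in the reactant and in the products. The charges are IAO charges. The labelled atoms are the ring carbons C2, C3, C4, C6, C7 and C9 as drawn: C4-C3 and C7-C2 break, C2-C3 ends as a triple bond, C4-C6 and C9-C7 rise to double bonds, and C6-C9 drops to a single bond. Signs aside, the labelled atoms bear about as much charge at the transition state as at the reactant end of the path. Of every 100 steps computed alike whose labelled atoms bear about as much charge, signs aside, at the transition state, acetonitrile in the conductor-like model lowers the barrier in 51, leaves it about the same in 33 and raises it in 16: this step is one of the 16 with the higher barrier; in SMD acetonitrile raises this step's barrier.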